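`CC(C)[C:1](C)=[C:7]=O.C[CH:8]=[O:5]>>CC(C)[C@@:1]1(C)[C:7](=O)[O:5][C@@H:8]1C`

`CC(C)[C:1](C)=[C:7]=O.CC(C)[CH:8]=[O:5]>>CC(C)[C@@:1]1(C)[C:7](=O)[O:5][C@@H:8]1C(C)C`

Taken from left to right as drawn, the one reaction is a [2+2] cycloaddition of a ketene with a carbonyl compound to a beta-lactone and so is the other.

One change separates the two structures: the group on C8 is methyl in the methyl member and isopropyl in the isopropyl member. Left-hand side, in each member: two separate molecules, the ketene, identical in the two reactions, with C1 double-bonded to C7, and a carbonyl compound with C8 double-bonded to O5. Right-hand side, in each member: one molecule, a beta-lactone with a four-membered ring. Its ring atoms, in order round the ring, are C1, C7, O5 and C8. New on the right-hand side, for both members: two bonds, C1-C8 and C7-O5. Gone from the left-hand side are the two double bonds: C1-C7 drops to a single bond, and C8-O5 drops to a single bond. The changed group sits directly on C8, an atom whose bonds change, on both sides. On the left-hand side it is attached to the carbonyl carbon, which also holds a hydrogen. On the right-hand side it is attached to a ring carbon whose ring neighbours are O5 and C1. C7 stands further off, across the ring.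

Two reaction energies within 1.0 kcal/mol of each other are too close to call; otherwise the more negative one is named as the lower; structures are not part of the comparison: reactants and products are those optimised at B3LYP-D3(BJ)/def2-SVP for both levels; a reaction energy is, for both members, the difference between the separate, relaxed molecules of the two sides, left-hand side subtracted from right-hand side; neither the kind of energy nor the medium changes: each number is an electronic reaction energy in the gas phase.

At B3LYP/def2-SVP the reaction energy of the methyl member is -28.2 kcal/mol and that of the isopropyl member -26.6 kcal/mol; the methyl member's reaction energy is the lower of the two, by 1.6 kcal/mol.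

The methyl member has a reaction energy of -34.8 kcal/mol at B3LYP-D3(BJ)/def2-SVP, the isopropyl member one of -35.0 kcal/mol; the two differ by 0.2 kcal/mol: too close to call.

The difference, the isopropyl member's reaction energy less the methyl member's, is what a formal exchange would cost or give: the isopropyl member's reaction forwards together with the methyl member's backwards.

The step from B3LYP/def2-SVP to B3LYP-D3(BJ)/def2-SVP changes the reaction energy of the methyl member by -6.6 kcal/mol and that of the isopropyl member by -8.4 kcal/mol; with its sign, the difference is +1.6 kcal/mol before and -0.2 kcal/mol after the change, 1.8 kcal/mol apart.

In this class, where 461 pairs of 357 reactions are counted, by size, reaction energies shift by 5.4 kcal/mol in the median and differences change by 0.9 kcal/mol; eight in ten differences change by no more than 1.5 kcal/mol; 396 pairs can be ranked at B3LYP/def2-SVP, and at B3LYP-D3(BJ)/def2-SVP the ranking is unchanged in 379, reversed in none and lost, as too close, in 17; this pair is part of that count.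

If a further pair from the class is to be judged, the difference at B3LYP/def2-SVP is kept as the estimate at B3LYP-D3(BJ)/def2-SVP, with 1.5 kcal/mol either way covering eight cases out of ten; the ranking is kept in 379 of 396 ranked pairs; for a single reaction energy the median shift is 5.4 kcal/mol, two times the difference's 0.9 kcal/mol or more; the counts compare one setting with the other and give no verdict on either level.

This pair: a change of 1.8 kcal/mol in the difference, outside the 1.5 kcal/mol that covers eight pairs in ten; and a ranking is possible at B3LYP/def2-SVP (the methyl member lower) but not at B3LYP-D3(BJ)/def2-SVP.

How often such an estimate holds was counted on some computed cases of the class; for further cases it may hold less often.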